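Start with the groups on the reacting atoms. In `Cl[C:2]([CH:6]=[CH2:5])=[CH2:10]` the outer carbons C10 and C5 are methylene ends, the inner carbon C2 carries a chlorine, and the inner carbon C6 carries a hydrogen. In `C[N:1](C)/[CH:3]=[CH:9]/C=O` C3 carries a dimethylamino group through N1, and its double-bond partner C9 carries a formyl group. The product side holds one molecule, `C[N:1](C)[C@H:3]1[CH2:10][C:2](Cl)=[CH:6][CH2:5][C@@H:9]1C=O`. The step drawn here, read from left to right, is a Diels-Alder reaction.

The chlorine-bearing molecule is a diene, with its double bonds C2-C10 and C5-C6 joined through C6-C2. The other molecule is an open-chain aldehyde, and its carbon-carbon double bond C9-C3 is the one that reacts. On the product side there are two new bonds: C5-C9 forms, and C10-C3 forms. Each joins a methylene end of the diene to a carbon of the aldehyde. C2-C10 and C5-C6 each drop to a single bond, C9-C3 drops to a single bond, and C6-C2 rises to a double bond. The product has a six-membered ring made of carbon alone, with one double bond in it. The chlorine stands on that double bond at C2. The amino and formyl groups stand on the neighbouring ring carbons C3 and C9, each drawn with a defined configuration.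

Reaction energies are differences between the separate, relaxed molecules of the two sides; both levels are run on one set of geometries, from B3LYP-D3(BJ)/def2-SVP; all energies are electronic energies in the gas phase. At B3LYP-D3(BJ)/def2-SVP this step's reaction energy is -29.4 kcal/mol; at B3LYP-D3(BJ)/def2-TZVP it is -23.0 kcal/mol; the shift is +6.4 kcal/mol. Over 4,069 counted steps of this class, shifts run from +5.0 kcal/mol to +8.9 kcal/mol in eight cases of ten, with a median of +7.6 kcal/mol; among those counted, this step lies inside that span. For a further step in this class, the estimate of the reaction energy at B3LYP-D3(BJ)/def2-TZVP is the value at B3LYP-D3(BJ)/def2-SVP plus 7.6 kcal/mol, usually to within 2.6 kcal/mol, as far as that span reaches from the median; the margin tells how well the one level can stand in for the other in this class, not how accurate either is. This step by the rule: -29.4 kcal/mol plus 7.6 kcal/mol comes to -21.8 kcal/mol, against -23.0 kcal/mol at B3LYP-D3(BJ)/def2-TZVP; the difference, 1.2 kcal/mol, is inside the margin.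

How often such an estimate holds was counted on some computed cases of the class; for further cases it may hold less often.

With the geometries unchanged, a better level, ωB97M-V/def2-TZVP, gives this step a reaction energy of -34.0 kcal/mol.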